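`F[C:4][F:9].COC(=O)O[C:5]#[C:7]C(F)(F)F`

Notes to self on this one. Start with what sits on the reacting atoms. C4 is a divalent carbon with two fluorines on it and nothing else. C5 and C7 are the two ends of a triple bond. C5 carries the oxygen of a methyl carbonate, and C7 carries a trifluoromethyl group. C7 has no oxygen on it, and C5 has no trifluoromethyl group. As drawn: `F[C:4][F:9].COC(=O)O[C:5]#[C:7]C(F)(F)F>>COC(=O)O[C:5]1=[C:7](C(F)(F)F)[C@:4]1(F)[F:9]`. The step drawn here, read from left to right, is an addition of a singlet carbene to an alkyne (a cyclopropene forms). Two bonds form, C4-C5 and C4-C7, and they close a three-membered ring of C4, C5 and C7. The product is drawn with a double bond between C5 and C7, and C4 keeps both of its fluorines.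

From the structures alone, the forecaster reasoned that the carbonate oxygen would push electron density onto C7. The forecaster thought the trifluoromethyl group would not outweigh that push. The forecaster expected the empty p orbital of C4 to seek C7, so C4-C7 would change before C4-C5. The forecaster pictured one smooth descent for the ring closure, with no pause at anything like an intermediate. The forecaster argued that a reaction this strongly exothermic should have an early transition state. The forecaster reasoned that lone-pair donation from the two fluorines should tame the carbene and that the electron-poor alkyne should add to the barrier.

Now the calculation, and the conventions before any numbers. Barriers are counted from the complex of the two partners; unless something else is named they are given in electronic energy, in the gas phase, at B3LYP-D3(BJ)/def2-SVP. By bond order is meant the Wiberg bond order in the IAO basis, by charge the IAO charge.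

Where does the transition state lie? The transition state lies at 26% of the stretch of the path in which the bonds change. The atoms to watch at that saddle point are C4, C5 and C7: at 26% of the stretch of the path in which the bonds change the electronic energy at B3LYP-D3(BJ)/def2-SVP in the gas phase is 7.3 kcal/mol above the complex of the two partners, with C4-C5 at 2.03 Å (bond order 0.34), C4-C7 at 2.61 Å (0.26).

How high is the climb? The calculation also offers a barrier in electronic energy above the complex of the two partners at ωB97M-V/def2-TZVP//B3LYP-D3(BJ)/def2-SVP in the gas phase that comes to 12.0 kcal/mol. Beside it stands a barrier in electronic energy above the complex of the two partners at B3LYP-D3(BJ)/def2-SVP in the gas phase that comes to 7.3 kcal/mol. The blind forecast of 14.0 kcal/mol for the barrier in electronic energy above the complex of the two partners at B3LYP-D3(BJ)/def2-SVP in the gas phase came out 6.7 kcal/mol too high.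

Next, the place of the saddle point in terms of bond change. The blind forecast that the transition state would be early holds: the two forming bonds have made 30% of their change in bond order at the transition state, on average: by that measure (under 40% early, over 60% late) it is early; where it lies on the way, in per cent of the stretch, is another measure.

Do C4-C5 and C4-C7 change together or one after the other? The blind forecast that C4-C7 would change before C4-C5 along the path has the numbers leaning against it: they put C4-C5 ahead, though not by enough on every measure for a firm call. C4-C5 reaches half of its change at 34% of the stretch of the path in which the bonds change, and C4-C7 reaches half of its change at 44% of that stretch.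

On to the shape of the whole path. The blind forecast that the path would run in one stage does not hold: the path runs in two stages through a single transition state, with no minimum between them.

Now C4-C5 and C4-C7 once more: at 100% of the stretch of the path in which the bonds change the electronic energy at B3LYP-D3(BJ)/def2-SVP in the gas phase is 33.7 kcal/mol below the complex of the two partners, with C4-C5 at 1.41 Å (bond order 1.03), C4-C7 at 1.65 Å (0.84). At 100% of that stretch the path is not yet at its end: the energy there lies 23.4 kcal/mol above the minimum at the product end of the path. The calculation gives a reaction energy in electronic energy between the minima at the two ends of the path at B3LYP-D3(BJ)/def2-SVP in the gas phase that comes to -57.1 kcal/mol.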